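`O=[C:2]1[CH:5]=[CH:1][C:4]1(O)O`

The ring of atoms in which the bonds change has four members at the saddle point, C4, C2, C5 and C1, in the reaction `O=[C:2]1[CH:5]=[CH:1][C:4]1(O)O>>O=[C:2]=[CH:5][CH:1]=[C:4](O)O`. Sorted by what happens to the bonds, this step stands with steps that start from one molecule, from a public data set, recomputed at one level, in which likewise a carbon-carbon bond breaks, two carbon-carbon single bonds become double bonds and a carbon-carbon double bond becomes a single bond. Membership goes by the changing bonds and by which of them share an atom, not by what else the molecule bears; the largest member has 10 non-hydrogen atoms. The reactant `O=[C:2]1[CH:5]=[CH:1][C:4]1(O)O` is a cyclobutenone, a carbocycle of four carbon atoms. C2 is its carbonyl carbon and carries a doubly bonded oxygen; its ring neighbours are C5 and C4. C5 and C1 each bear one hydrogen and are joined by the ring's double bond. C4, the saturated ring carbon, lies between C1 and C2 and carries two hydroxyl groups on the one atom, a geminal diol. The step is a ring opening of one molecule. C4-C2 breaks. C4-C1 rises to a double bond, C1-C5 drops to a single bond, and C2-C5 rises to a double bond. The product `O=[C:2]=[CH:5][CH:1]=[C:4](O)O` is an open chain of four carbons. New in it are a ketene end, in which C2 stands doubly bonded to both its oxygen and C5, and an enediol end, in which C4 holds its two hydroxyl groups and a double bond to C1. Measured from the minimum at the reactant end of the path, the two barriers share one level, B3LYP-D3(BJ)/def2-SVP in the gas phase, which also gave geometries and harmonic frequencies; in this class one molecule passes through the saddle point. The zero-point energy is the vibrational energy left at absolute zero; the saddle point's share less the starting point's is added to the electronic barrier. For this step the calculation gives 28.1 kcal/mol in electronic energy and 26.5 kcal/mol with zero-point energy: its correction is -1.6 kcal/mol. Counted over 35 of the class's steps, the correction has a median of -1.6 kcal/mol; the middle four fifths reach from -2.1 kcal/mol to -1.2 kcal/mol; the step told here lies inside that range. With 1.6 kcal/mol taken off, the electronic barrier met the barrier with zero-point energy within 0.5 kcal/mol in at least four of five counted steps; the same serves for a further step of the class. 28.1 kcal/mol less 1.6 kcal/mol leaves 26.5 kcal/mol; computed: 26.5 kcal/mol; the gap, 0.0 kcal/mol, lies inside the margin.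

How often such an estimate holds was counted on some computed cases of the class; for further cases it may hold less often.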